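What is the barrier of the step that joins `[CH2:5]=[CH:2]/[CH:1]=[CH:4]/C(F)(F)F` to `O=C1[CH:6]=[CH:8]C(=O)C(Br)=C1`, and how does the quoted number vary with the level of theory and the medium?

In `[CH2:5]=[CH:2]/[CH:1]=[CH:4]/C(F)(F)F` the trifluoromethyl group sits on C4, at one end of the two conjugated carbon-carbon double bonds, and C5 at the other end is a plain methylene. In `O=C1[CH:6]=[CH:8]C(=O)C(Br)=C1` the double bond C8-C6 carries only hydrogens, each of its carbons stands next to a carbonyl carbon, and the bromine sits on the other ring double bond. Two new bonds form, C5-C8 and C4-C6. C2-C1 rises to a double bond, while C5-C2, C1-C4 and C8-C6 each drop to a single bond. The transition state is exo, with the reacting atoms in a ring of six atoms. As drawn, from left to right, this step is a Diels-Alder reaction.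

From the structures one would expect the trifluoromethyl group to take electron density from the diene and to weaken its match with the quinone. The forecaster reasoned that this diene should be a sluggish partner, and that the bromine should partly compensate by further withdrawal. The barrier should then stand above that of an unsubstituted diene. For the reaction energy, the forecaster reasoned that trading two pi bonds for two sigma bonds should be strongly exothermic, while loss of conjugation in the quinone should temper it.

To put numbers on the step, unless something else is named, an energy here is an electronic energy at ωB97M-V/def2-TZVP on geometries from B3LYP-D3(BJ)/def2-SVP in the gas phase, and a barrier is counted from the separated molecules. The calculation arrives at a barrier of 19.5 kcal/mol in electronic energy above the separated molecules at ωB97M-V/def2-TZVP//B3LYP-D3(BJ)/def2-SVP in the gas phase. On this climb, the blind forecast of 24.0 kcal/mol for the barrier in electronic energy above the separated molecules at ωB97M-V/def2-TZVP//B3LYP-D3(BJ)/def2-SVP in the gas phase came out 4.5 kcal/mol too high. Across the whole step the computed result is a reaction energy of -46.2 kcal/mol in electronic energy between the separate, relaxed molecules of the two sides at ωB97M-V/def2-TZVP//B3LYP-D3(BJ)/def2-SVP in the gas phase. The blind forecast of -29.0 kcal/mol for the reaction energy in electronic energy between the separate, relaxed molecules of the two sides at ωB97M-V/def2-TZVP//B3LYP-D3(BJ)/def2-SVP in the gas phase came out 17.2 kcal/mol too high.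

The same saddle point can now be quoted at other levels: keeping the structures of the saddle point and of the minima on both sides as B3LYP-D3(BJ)/def2-SVP gave them, the barrier in electronic energy above the separated molecules in the gas phase is 12.0 kcal/mol at B3LYP-D3(BJ)/def2-SVP, 11.2 kcal/mol at B3LYP-D3(BJ)/6-31G(d), 14.4 kcal/mol at M06-2X/6-31G(d) and 19.5 kcal/mol at ωB97M-V/def2-TZVP. Read as a shift, set against B3LYP-D3(BJ)/def2-SVP, B3LYP-D3(BJ)/6-31G(d)//B3LYP-D3(BJ)/def2-SVP moves the barrier, counted from the separated molecules, by 0.8 kcal/mol, which counts as about the same, both in electronic energy in the gas phase. In the same way, set against B3LYP-D3(BJ)/def2-SVP, M06-2X/6-31G(d)//B3LYP-D3(BJ)/def2-SVP raises the barrier, counted from the separated molecules, by 2.3 kcal/mol, both in electronic energy in the gas phase.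

Last comes the medium, where going from the gas phase to a conductor-like polarizable continuum model of acetonitrile at B3LYP-D3(BJ)/def2-SVP, in electronic energy, lowers the barrier, counted from the separated molecules, by 1.4 kcal/mol. Alongside that, going from the gas phase to the SMD (solvation model based on density) continuum model of acetonitrile at B3LYP-D3(BJ)/def2-SVP, in electronic energy, lowers the barrier, counted from the separated molecules, by 1.3 kcal/mol. For the second solvent, going from the gas phase to a conductor-like polarizable continuum model of toluene at B3LYP-D3(BJ)/def2-SVP, in electronic energy, moves the barrier, counted from the separated molecules, by 0.7 kcal/mol, which counts as about the same. With the other model of that solvent, going from the gas phase to the SMD (solvation model based on density) continuum model of toluene at B3LYP-D3(BJ)/def2-SVP, in electronic energy, moves the barrier, counted from the separated molecules, by 0.5 kcal/mol, which counts as about the same.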